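The forecaster could see the two drawn structures, the four bonds that change, and the method that was to be applied; it could see no energy, no length and no bond order. The reactant is `C[C@@](N)(CO)CON`, with labels `C[C@@:7](N)([CH2:9]O)[CH2:2][O:5]N`, and the product is `C[C@@:7](N)([CH2:2][CH2:9]O)[O:5]N`. In the reactant the quaternary carbon C7 carries a methyl group, an amino group, the hydroxymethyl carbon C9 and the methylene carbon C2. C2 in turn carries the aminooxy oxygen O5. In the product O5 sits on C7, and C9 sits on C2, so the two groups have changed places across the bond that joins C2 and C7. Read as bonds, C7-C9 breaks and C2-O5 breaks, while C2-C9 forms and C7-O5 forms. The reacting atoms C2, C7, C9 and O5 make up a ring of four atoms at the transition state.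

From these structures the forecaster reasoned that both groups would slide across the central carbon-carbon bond in a single event. It mistakenly thought that no lone pair could assist the breaking bonds, and it judged the amino group on C7 and the hydroxyl group on C9 to be spectators, although each has a lone pair that can assist the breaking of C7-C9. The forecaster argued that two strong sigma bonds would have to be weakened in the same event, and that the barrier should therefore be very high for a gas-phase rearrangement. For the geometry, the forecaster pictured C9 in a bridging position between C7 and C2, and it expected the new bond to C2 to be long but clearly forming. The forecaster reasoned that oxygen is the smaller atom, so that the stretched bond from C2 to O5 should be somewhat shorter than the carbon-carbon contact. The forecaster assumed that the product would be slightly stabilised by having nitrogen and oxygen on one carbon, and it concluded that the transition state should be central.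

The geometry of the saddle point comes before any energy. The migrating carbon is taken up at the start: the optimised structure has a C2-C9 distance of 2.09 Å at the transition state, against a C2-C9 distance of 1.53 Å at the product end of the path. On this forming contact, the blind forecast of 2.10 Å for C2-C9 at the transition state came out 0.01 Å too long, which counts as a hit. The bond that C9 leaves shows a C7-C9 distance of 1.54 Å at the reactant end of the path and a C7-C9 distance of 2.33 Å at the transition state. The oxygen side is next. The calculation finds a C2-O5 distance of 1.42 Å at the reactant end of the path and a C2-O5 distance of 1.97 Å at the transition state. The forecast of 1.95 Å for C2-O5 came out 0.02 Å too short, which counts as a hit. The remaining bond of the four-membered ring, the one that brings O5 to the quaternary carbon, appears with a C7-O5 distance of 2.45 Å and a C7-O5 distance of 1.46 Å at the product end of the path. The saddle point is characterised by a single imaginary frequency of 748i cm-1; within that mode, C2-C9 makes up 44% of the stretching of the four forming and breaking bonds in the imaginary mode and C2-O5 makes up 45% of the stretching of the four forming and breaking bonds in the imaginary mode.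

Lengths of different kinds of bond are awkward to set side by side, and bond orders serve for the question of how far each bond has come. For what follows, the bond orders are of Wiberg's kind, in the IAO basis and the charges are IAO charges, at B3LYP-D3(BJ)/def2-SVP. On the breaking side, C7-C9 stands at 79% of its change in bond order at the transition state, and C2-O5 stands at 67% of its change in bond order. On the forming side, C2-C9 stands at 40% of its change in bond order, and C7-O5 stands at 5% of its change in bond order. As for the sequence, along the path C7-O5 lags behind C2-C9, and along the path the bonds change in one stage. The charge on the migrating oxygen goes with this: the analysis assigns O5 with a charge of -0.33 e at the reactant end of the path and O5 with a charge of -0.59 e at the transition state. The carbon that receives it has C7 with a charge of 0.12 e at the reactant end of the path and C7 with a charge of 0.28 e at the transition state. Over the whole set, the four forming and breaking bonds have made 48% of their change in bond order on average. Regarding the place of the saddle point on the path, the blind forecast that the transition state would be central holds: this is a central transition state.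

The energies remain. By convention, the level is ωB97M-V/def2-TZVP//B3LYP-D3(BJ)/def2-SVP in the gas phase and the energies are given in electronic energy, unless something else is named; a barrier is counted from the minimum at the reactant end of the path. The two end points are separated by a -8.3 kcal/mol reaction energy in electronic energy between the minima at the two ends of the path at ωB97M-V/def2-TZVP//B3LYP-D3(BJ)/def2-SVP in the gas phase. The climb to the four-membered saddle point is a barrier in electronic energy above the minimum at the reactant end of the path at ωB97M-V/def2-TZVP//B3LYP-D3(BJ)/def2-SVP in the gas phase that comes to 86.8 kcal/mol. For this height, the blind forecast of 52.0 kcal/mol for the barrier in electronic energy above the minimum at the reactant end of the path at ωB97M-V/def2-TZVP//B3LYP-D3(BJ)/def2-SVP in the gas phase came out 34.8 kcal/mol too low.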